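Every bond in this molecule stays in place across the step, and the start and the end share one drawing. `[c:9]1([OH:4])[c:3](-[n:10]2[c:7]([OH:8])nn[c:11]2-[c:5]2[cH:1]cc(cc2)C(F)(F)F)[cH:6]c(Cl)cc1` What moves, then? What happens here is a biaryl-type turn through the plane. The bond N10-C3 joins a phenol ring to a triazole. The phenol ring also carries a chlorine on the carbon beside C6, and C5 belongs to a benzene ring with a trifluoromethyl group at the opposite corner. What stands around the axis? Around N10-C3, C7 bears a hydroxy group, C11 bears an aryl ring, C9 bears a hydroxy group and C6 bears a hydrogen. OrbMol v2 (a neural network potential) yielded coordinates and energies.

The forecaster read this as a biaryl crowded at every flanking position but one, with the triazole splaying its substituents outward and softening the contacts. The rings were placed well away from the plane at the start, a little short of a right angle, as the hydroxy group on C9 could lean toward O8 or the face of the neighbouring aryl ring and gain a weak hydrogen bond or a contact with its pi cloud. The path through the plane looked like the harder one, with O4 forced past C11 and its aryl ring while H6 passed O8. That aryl ring could turn to present its face to O4, yet C5 stayed near O4, and the forecaster saw the angles at N10, C3 and C11 opening and both rings bending out of plane. The hydroxy group on C7 could point its hydrogen away, which held the H6 contact to a moderate cost, and any hydrogen bond present at the start was lost as well. The forecaster settled on a substantial barrier, below that of an analogue built from two benzene rings.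

What did the calculation find? The twist about N10-C3 reads 0° at the top, against about 65° at the outset and about 65° at the finish. At the top the torsion angle C7-N10-C3-C9 comes to 180°. How did the forecast fare on the starting geometry? The guess for the twist at the start, 74°, lay about 9° too wide. In the flat form C7 lines up with C6, and C11 with C9. Where C7 passes C6, O8···H6 closes to 1.94 Å at the top, and at the top, where C11 meets C9, C5···O4 is down to 2.56 Å. At the outset N10-C3 is 1.42 Å, at the top 1.45 Å, at the finish 1.42 Å. The group joined through C11-C5 turns as well.

And the price of the trip? Gas-phase electronic energy is meant, measured from the starting form. The turn takes a climb of 18.4 kcal/mol to the saddle point. One initial conformer lies behind the barrier. The guess for the barrier, 27.0 kcal/mol, proved 8.6 kcal/mol too high. The potential approximates ωB97M-V/def2-TZVPD. The end minus the start comes to 0.0 kcal/mol, and the two count as level. A second flat form, C7 beside C9, was left out.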